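What sits where? I read the drawing. `CNC(=O)[C@H]1C[C@@H:8]2[N:7]=[N:6][C@H:3]1[CH:5]=[N:9]2>>CNC(=O)[C@H]1C[CH:8]=[N:9][CH:5]=[CH:3]1.[N:6]#[N:7]` C3 carries N6 and stands between C5 and the ring carbon with the methylamide group. C8 carries N7 and N9, and it also joins the ring methylene. N6 and N7 share a double bond and bridge C3 and C8. C5 and N9 share a double bond too, and they form a second bridge between the same two carbons. Two bonds break: C3-N6 and N7-C8. N6 and N7 leave as dinitrogen, `N#N`. The other product is `CNC(=O)[C@@H]1[CH:3]=[CH:5][N:9]=[CH:8]C1`, and its ring has six atoms. C3-C5 rises to a double bond. C8-N9 rises to a double bond. N9-C5 drops to a single bond.

As drawn, from left to right, this step is a retro-Diels-Alder loss of dinitrogen from the bridged adduct of an azine and an alkene or allene.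

Now the expectations from the structures. The forecaster pictured one concerted fragmentation with a single transition state. It reasoned that no intermediate would intervene, so the path should run in one stage. The forecaster thought the triple bond of dinitrogen would make the step strongly downhill. It judged that this bridge should lose dinitrogen easily, so the barrier should stay moderate. It concluded that so downhill a step should have an early transition state resembling the reactant. The forecaster argued that the lone pair of N9 could donate into C8 during the lengthening of N7-C8. It thought C3 would get only weaker allylic help. So N7-C8 should lengthen first, and C3-N6 should follow.

I commit to those and walk the path. Energies are given in electronic energy at B3LYP-D3(BJ)/def2-SVP in the gas phase and a barrier is counted from the minimum at the reactant end of the path, unless something else is named. The charges are IAO charges and the bond orders are of Wiberg's kind, in the IAO basis.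

I check C3-N6 and N7-C8 in the calculation, where 25% into the stretch of the path in which the bonds change, the electronic energy at B3LYP-D3(BJ)/def2-SVP in the gas phase stands at 7.5 kcal/mol above the minimum at the reactant end of the path; C3-N6 is 1.84 Å long (bond order 0.58), N7-C8 is 1.77 Å long (0.62).

Where does the transition state lie? The transition state lies at 27% of the stretch of the path in which the bonds change. C3-N6 and N7-C8 are about equally far along at the transition state. Now the sequence: the blind forecast that N7-C8 would change before C3-N6 along the path has the numbers leaning against it: they put C3-N6 slightly ahead, though not by enough on every measure for a firm call. The blind forecast that the transition state would be early holds: early or late is judged here by the bond orders: on average the two breaking bonds have come 38% of their way at the transition state (early under 40%, late over 60%), which makes it early; the place on the way, in per cent of the stretch, is a second measure.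

How high is the climb? The calculation gives a barrier that comes to 11.0 kcal/mol above the minimum at the reactant end of the path, in electronic energy at ωB97M-V/def2-TZVP//B3LYP-D3(BJ)/def2-SVP in the gas phase. Beside it stands a barrier that comes to 7.5 kcal/mol above the minimum at the reactant end of the path, in electronic energy at B3LYP-D3(BJ)/def2-SVP in the gas phase. The blind forecast of 24.0 kcal/mol for the barrier in electronic energy above the minimum at the reactant end of the path at B3LYP-D3(BJ)/def2-SVP in the gas phase came out 16.5 kcal/mol too high.

The blind forecast that the path would run in one stage holds: along the path the bonds change in one stage.

I go on along the path and look at C3-N6 and N7-C8 once more, where 98% into the stretch of the path in which the bonds change, the electronic energy at B3LYP-D3(BJ)/def2-SVP in the gas phase stands at 20.9 kcal/mol below the minimum at the reactant end of the path; C3-N6 is 2.51 Å long (bond order 0.05), N7-C8 is 2.49 Å long (0.05). At 98% of that stretch the path is not yet at its end: the energy there lies 11.8 kcal/mol above the minimum at the product end of the path. The step has a reaction energy of -32.7 kcal/mol between the minima at the two ends of the path, in electronic energy at B3LYP-D3(BJ)/def2-SVP in the gas phase.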